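`Fc1ccc(/[CH:9]=[S+:2]/[O-:7])cc1.FC(F)(F)[C:3]#[CH:4]`

Here is the single change for today: the group on C9. In `[O-]/[S+]=C/c1ccc(F)cc1` it is 4-fluorophenyl, and in `CC(C)/C=[S+]/[O-]` it is isopropyl. Nothing else differs. The partner in both reactions is `[CH:4]#[C:3]C(F)(F)F`, with the trifluoromethyl group on C3 and a hydrogen on C4.

Where does the group sit relative to the reacting atoms? Directly on one of them. Follow the labels in the 4-fluorophenyl case, `Fc1ccc(/[CH:9]=[S+:2]/[O-:7])cc1.FC(F)(F)[C:3]#[CH:4]>>Fc1ccc([C@@H:9]2[S:2][O:7][CH:4]=[C:3]2C(F)(F)F)cc1`. You start with C9 doubly bonded to S2, a formal plus charge on S2 and a formal minus charge on O7. Two bonds form, C9-C3 and O7-C4, and a ring of five atoms closes: C9, S2, O7, C4 and C3. C9-S2 drops to a single bond, and C3-C4 drops from a triple to a double bond. The formal charges are gone from the drawn product. The changed group therefore stands on an atom that gains a bond.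

That leaves two questions for you. What does the swap do to the barrier? And what does each transition state look like?

Take the barrier, and fix the convention as you do: the level is ωB97M-V/def2-TZVP//B3LYP-D3(BJ)/def2-SVP in the gas phase and the energies are given in electronic energy, unless something else is named; a barrier is counted from the separated molecules. In the calculation, going from the isopropyl member to the 4-fluorophenyl member lowers the barrier in electronic energy above the separated molecules at ωB97M-V/def2-TZVP//B3LYP-D3(BJ)/def2-SVP in the gas phase by 2.0 kcal/mol, from 16.2 kcal/mol to 14.2 kcal/mol.

Now open up each transition state. One definition comes with it: the charges are IAO charges and the bond orders are of Wiberg's kind, in the IAO basis, at B3LYP-D3(BJ)/def2-SVP. Which bond do you look at? Begin with C9-C3, the bond on the changed carbon. Then take O7-C4, the other new bond, whose oxygen is joined to C9 through S2. Is either of them further along in either member? At the transition state of the isopropyl member, O7-C4 and C9-C3 are about equally far along, and O7-C4 and C9-C3 are about equally far along at the transition state of the 4-fluorophenyl member.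

Where on the path does this saddle point stand? The transition state is early in both members.

Now set the two members side by side, bond by bond and atom by atom. The optimised structures tell you that the two members are about the same in the share of its change in bond order that C9-C3 has made, the share of its change in bond order that O7-C4 has made, the charge on C9, the charge on O7, the charge on C3 and the charge on C4, all at the transition state.

Where does the step end? Each reaction finishes at its ring, `Fc1ccc([C@@H]2SOC=C2C(F)(F)F)cc1` for the 4-fluorophenyl member and `CC(C)[C@H]1SOC=C1C(F)(F)F` for the isopropyl member. For the step as a whole, the reaction energy in electronic energy between the separate, relaxed molecules of the two sides at ωB97M-V/def2-TZVP//B3LYP-D3(BJ)/def2-SVP in the gas phase for the 4-fluorophenyl member, -59.5 kcal/mol, is higher than that for the isopropyl member, -61.2 kcal/mol.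

Finally, go back to the two barriers and judge for yourself how the effect depends on the method: the barrier in electronic energy above the separated molecules at B3LYP-D3(BJ)/def2-SVP in the gas phase for the isopropyl member, 5.0 kcal/mol, and that for the 4-fluorophenyl member, 4.2 kcal/mol, are about the same.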